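In the drawing of `C1[CH:3]=[CH:7][CH:8]=[CH:2]1.C1CC[C:4](=[S:6])C1>>C1CC[C:4]2(C1)[C@@H:3]1C[C@@H:2]([CH:8]=[CH:7]1)[S:6]2`, one methylene group sits next to both diene termini, C2 and C3, and two ring methylene groups sit next to the thiocarbonyl carbon C4. As drawn, from left to right, this step is a hetero-Diels-Alder reaction of a diene with a thiocarbonyl compound. The diene is cyclopentadiene, a five-membered carbon ring with the double bonds C3-C7 and C8-C2; each of C2, C3, C7 and C8 carries one hydrogen, and C7 is bonded to C8. The thiocarbonyl compound is cyclopentanethione, in which C4, a member of a saturated five-membered carbon ring, bears a double bond to the sulfur S6. S6 carries no further substituent. Two bonds form: C3-C4 forms between a diene terminus and the thiocarbonyl carbon, and C2-S6 forms between the other terminus and sulfur. C3-C7, C8-C2 and C4-S6 each drop to a single bond, and C7-C8 rises to a double bond. The new six-membered ring runs through C3, C4, S6, C2, C8 and C7, and the methylene group bridges C2 and C3. C4 now bears S6, C3 and its two ring methylene groups, and C2 bears S6, C8, the bridging methylene group and one hydrogen. Both barriers start from the separated molecules; B3LYP-D3(BJ)/def2-SVP is the level of geometries, harmonic frequencies and energies alike; the gases are ideal, 1 atm each, 298.15 K; in this class two molecules meet at the saddle point. A Gibbs free energy of activation adds to the electronic barrier the changes in zero-point energy, thermal enthalpy and, times minus the temperature, entropy. On this step a correction of +14.4 kcal/mol links the electronic barrier, 6.0 kcal/mol, to the barrier in free energy, 20.4 kcal/mol. At the saddle point the two partners travel and tumble as one body; the free motion that is lost shows in the entropy term, +13.0 kcal/mol by itself. 148 steps of the class are counted: their median correction is +14.7 kcal/mol, and four of five run from +13.8 kcal/mol to +15.8 kcal/mol; this step's correction lies inside that range. The electronic barrier of a further step, raised by 14.7 kcal/mol, estimates the barrier in free energy; the margin, 1.1 kcal/mol, was enough for at least four in five counted steps. Applied here the rule yields 20.7 kcal/mol, the calculation 20.4 kcal/mol; that leaves 0.3 kcal/mol, which is inside the margin.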